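What are the barrier and the two changing bond lengths at the transition state of the step `C(C[N:4]1C[C@H](C)CCC1)(N1N=C(c2c(=O)oc3ccccc3c2)C[C@H]1c1ccccc1)=O.C[CH2:9][Br:2]>>C[C@@H]1CCC[N@+:4](CC(=O)N2N=C(c3cc4ccccc4oc3=O)C[C@H]2c2ccccc2)([CH2:9]C)C1.[Br-:2]`?

The forecaster could see the structures and the bonds that change, and it could see no number of the calculation. The change drawn is a substitution of halide by a tertiary amine. In the substrate, N4 sits in a ring that bears a methyl group, and its third substituent is a methylene joined to an amide carbonyl. The bromoethane carries Br2 on its methylene carbon C9. N4-C9 forms and C9-Br2 breaks, which leaves a positive charge on N4 beside a bromide ion.

The forecaster reasoned that two neutral partners form an ion pair here. It reasoned that only the molecule itself could carry that charge. The forecaster judged N4 to be a fairly basic nitrogen. It expected the acyl methylene on N4 to weaken the attack slightly. It expected the methyl branch on C9 to push the barrier above that of a methyl halide. The forecaster argued that the large substrate should stabilise the growing positive charge on N4 through its polarisability and its dipoles. It thought that hydrogens near N4 and nearby aryl hydrogens could cradle the departing bromide. It expected dispersion between the partners to take back part of that gain. For the geometry, the forecaster reasoned that separating charge should demand a strong stretch of C9-Br2. It expected N4-C9 to be fairly short at the transition state.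

The source of energies and coordinates is a neural network potential named OrbMol v2. The zero is the partners' complex, with gas-phase electronic energy, if nothing else is said. The step carries a barrier that comes to 22.7 kcal/mol. The blind guess of 21.0 kcal/mol for the barrier turned out 1.7 kcal/mol too low. The path began from one starting conformer.

GFN2-xTB gave both the charges and the Wiberg bond orders. The saddle point has a bond order of 0.28 for N4-C9 at the transition state and a bond order of 0.57 for C9-Br2. On the bromine side, the bromoethane has C9-Br2 measuring 1.96 Å at the reactant end of the path, and the saddle point has C9-Br2 at 2.52 Å at the saddle point. The guess of 2.58 Å for C9-Br2 proved 0.06 Å too long. On the nitrogen side, the product has N4-C9 measuring 1.53 Å at the product end, and the saddle point has an N4-C9 distance of 2.15 Å in the transition state. The guess of 2.08 Å for N4-C9 lay 0.07 Å too short. The potential imitates ωB97M-V with def2-TZVPD.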